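How high is the barrier when this open chain closes to a four-membered ring, and how far does that figure carry to a next step like it?

Start with the groups in the drawing, `C/[N:9]=[CH:3]/[C:5](O)=[CH2:1]>>C[N:9]1[CH2:1][C:5](O)=[CH:3]1`. N9 carries a methyl group and is doubly bonded to C3. C3 carries one hydrogen and is singly bonded to C5. C5 carries a hydroxyl group and is doubly bonded to C1, a methylene end with two hydrogens. Its class: steps of two public data sets, computed anew, in which bonds between the same elements form, break and change their order in the same pattern.

Now take the reactant as a whole. In `[CH2:1]=[C:5](O)/[CH:3]=[N:9]/C` the atoms N9, C3, C5 and C1 make an unbranched chain of four heavy atoms, with a double bond at each end and a single bond in the middle. N9 and C1 are the two ends of that chain, and in the reactant they are unbonded to each other. The methyl group stays on N9 throughout, the hydroxyl group stays on C5, and every hydrogen stays on the atom that carries it in the reactant.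

The changes all lie within the chain. C1-N9 forms, joining the two ends. C5-C1 drops to a single bond. C5-C3 rises to a double bond. C3-N9 drops to a single bond. At the saddle point the reacting atoms form a ring of four atoms.

The product `C[N:9]1[CH:3]=[C:5](O)[CH2:1]1` is a four-membered ring of one nitrogen and three carbons, closed by the new bond, with its double bond between C5 and C3.

Electronic energies in the gas phase, barriers from the minimum at the reactant end of the path; both levels on geometries from B3LYP-D3(BJ)/def2-SVP. 54.8 kcal/mol at B3LYP/def2-SVP, 54.4 kcal/mol at B3LYP-D3(BJ)/def2-SVP: this step's barrier moves by -0.4 kcal/mol between the two. The 261 steps of its class computed alike show -0.1 kcal/mol in the median for that change, eight of ten between -0.7 kcal/mol and +0.4 kcal/mol: this step lies inside that span. Between B3LYP/def2-SVP and B3LYP-D3(BJ)/def2-SVP the class's median move is small, -0.1 kcal/mol: on a next step of this class computed alike it is the allowance that counts: 0.6 kcal/mol around the barrier at B3LYP/def2-SVP with the median added, as in eight of ten or more of these steps. On this step itself 54.8 kcal/mol with the median added gives 54.7 kcal/mol, 0.3 kcal/mol from the 54.4 kcal/mol at B3LYP-D3(BJ)/def2-SVP: within that allowance; taken as it is, the barrier at B3LYP/def2-SVP misses that at B3LYP-D3(BJ)/def2-SVP by 0.4 kcal/mol; this step is itself among the 261 steps counted.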